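The bonds to be made and broken are read from the labels of `C=CC[N+:3](=[CH2:5])[O-:1].CCO[C:2]#[CH:8]>>C=CC[N:3]1[CH2:5][CH:8]=[C:2](OCC)[O:1]1`. The step drawn here, read from left to right, is a 1,3-dipolar cycloaddition of a nitrone to an alkyne. Two bonds have to be made, C5-C8 and O1-C2, and neither has a counterpart on the left of the arrow. No drawn bond breaks: C5-N3 drops to a single bond, and C8-C2, a triple bond in the alkyne, drops to a double bond. The nitrone `C=CC[N+:3](=[CH2:5])[O-:1]` has N3 at its centre: this nitrogen is double-bonded to the methylene carbon C5, single-bonded to O1 and bears an allyl group. The drawn formal charges are plus on N3 and minus on O1. C5 bears two hydrogens and no other substituent. The carbon-carbon double bond of the allyl group stands apart from the reacting atoms and is drawn unchanged on the right of the arrow. The alkyne `CCO[C:2]#[CH:8]` is ethoxyethyne, a terminal alkyne: C8 bears one hydrogen, and C2 bears the ethoxy group through its oxygen. The two ends of the alkyne differ, and the drawing pairs them with the two ends of the nitrone in one way: the hydrogen-bearing carbon C8 meets the methylene carbon C5, and the ethoxy-bearing carbon C2 meets the oxygen O1. At the saddle point the reacting atoms form a ring of five atoms. New in the product `C=CC[N:3]1[CH2:5][CH:8]=[C:2](OCC)[O:1]1` is a five-membered ring running through N3, C5, C8, C2 and O1, with both formal charges gone; the ring holds the double bond between C8 and C2, and C2 now bears two oxygens, O1 and that of the ethoxy group. Counted from the separated molecules: electronic energies, gas phase, geometries from B3LYP-D3(BJ)/def2-SVP throughout. At B3LYP/def2-SVP this step's barrier is 10.7 kcal/mol, at B3LYP-D3(BJ)/def2-SVP 4.3 kcal/mol: a move by -6.4 kcal/mol. Of its class 194 steps are computed alike: for them that move has a median of -7.7 kcal/mol, and eight of ten lie between -9.1 kcal/mol and -6.1 kcal/mol: this step lies inside that span. In eight of ten or more of these steps the class's median, added to the barrier at B3LYP/def2-SVP, gave the barrier at B3LYP-D3(BJ)/def2-SVP to within 1.6 kcal/mol: on a next step of the class computed alike allow for that much. This step's own sum, 3.0 kcal/mol, misses its barrier at B3LYP-D3(BJ)/def2-SVP by 1.3 kcal/mol: within the allowance.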